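Notes to self, starting at the reactant end, where every bond is still as drawn. The reactant is `[H]/N=[C:7](/C(=C)C)[CH2:3][CH2:4][NH2:8]`. C7 is the imine carbon; it carries the isopropenyl group and the chain C3, C4, N8, with the amino nitrogen N8 at the chain's end. The products are ethene, `[CH2:3]=[CH2:4]`, and `[H]/N=[C:7](/C(=C)C)[NH2:8]`, in which N8 sits directly on C7.

Reading the two sides against each other gives the list of changes. C7-N8 forms. C3-C7 breaks. C4-N8 breaks. C3-C4 rises to a double bond and leaves as ethene. The reacting atoms C7, C3, C4 and N8 make a ring of four atoms at the transition state, so the amino group is passed from C4 to C7 while the two methylene carbons are cut out between them.

Questions to carry along the path. How high is the barrier? Where on the path does the transition state lie? Does the new bond to nitrogen run ahead of the old one, or the other way round? And do the changes come in one go or in separate phases?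

Two conventions to fix for later reading: the bond orders are of Wiberg's kind, in the IAO basis. Also, energies are given in electronic energy at B3LYP-D3(BJ)/def2-SVP in the gas phase, unless something else is named, and a barrier is counted from the minimum at the reactant end of the path.

Now walk the path from the reactant side. The thing to look at near the start of the stretch is the distance between N8 and C7, set beside the two bonds that are drawn as single bonds in the reactant. In the calculation, at 1% of the stretch of the path in which the bonds change the electronic energy at B3LYP-D3(BJ)/def2-SVP in the gas phase is 20.2 kcal/mol above the minimum at the reactant end of the path, with C7-N8 at 2.16 Å (bond order 0.12), C3-C7 at 1.58 Å (0.95), C4-N8 at 1.46 Å (1.01).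

Next question: where is the top? As computed, the transition state comes at 62% of the stretch of the path in which the bonds change. On its character, judged by how far the bond changes have come, the transition state is central.

Past the top, the atoms to check are the same three pairs, now with an eye on what still ties the two methylene carbons to the rest of the molecule. The optimised path shows that at 75% of the stretch of the path in which the bonds change the electronic energy at B3LYP-D3(BJ)/def2-SVP in the gas phase is 63.6 kcal/mol above the minimum at the reactant end of the path, with C7-N8 at 1.50 Å (bond order 0.93), C3-C7 at 2.37 Å (0.11), C4-N8 at 1.91 Å (0.31).

That leaves the shape of the whole change. The computed bond orders say that along the path the bonds change in one stage.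

For the two bonds to nitrogen, the one being made and the one being given up, the sequence is settled: along the path C4-N8 lags behind C7-N8. The same pair can be checked at the top itself, where at the transition state, C4-N8 is less advanced than C7-N8.

Finally the height. The path's own top corresponds to a 71.8 kcal/mol barrier in electronic energy above the minimum at the reactant end of the path at B3LYP-D3(BJ)/def2-SVP in the gas phase. A single-point energy on the same geometries yields a 75.7 kcal/mol barrier in electronic energy above the minimum at the reactant end of the path at ωB97M-V/def2-TZVP//B3LYP-D3(BJ)/def2-SVP in the gas phase.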